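What happens to the atoms in this step, and how far does its barrier depend on the kind of calculation?

Take the reaction as drawn: `CCO[C:7]([CH2:9][CH2:5][CH:6]=[CH2:1])=[CH2:3]>>CCO[C:7](=[CH2:9])[CH2:3][CH2:1][CH:6]=[CH2:5]`. An ethoxy group sits on C7, joined through its oxygen, and it is the one substituent on the reacting atoms. C7 itself carries no hydrogen. C3 is a terminal methylene, double-bonded to C7. C9 is a methylene group on the other side of C7, and it is linked to a second methylene group, C5. C5 is attached to C6, a carbon with one hydrogen, and C6 is double-bonded to C1, a second terminal methylene.

The step drawn here, read from left to right, is a Cope rearrangement.

The reactant is an open chain of six carbons, running C3, C7, C9, C5, C6, C1, with a double bond at each end and the ethoxy group on C7. The two ends of the chain, C1 and C3, are the atoms that meet: C1-C3 is the new bond. The bond in the middle of the chain, C5-C9, breaks. On the side of the ethoxy group, C7-C3 drops to a single bond and C9-C7 rises to a double bond. On the other side, C1-C6 drops to a single bond and C6-C5 rises to a double bond. At the saddle point the reacting atoms form a ring of six atoms, in the shape of a chair.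

In the product, C3 and C1 are methylene groups joined to each other in the middle of the chain, and C9 and C5 are the terminal methylenes, on C7 and C6. Read apart from its labels, the product has the very structure of the reactant, and the ethoxy group stays on C7.

On geometries from B3LYP-D3(BJ)/def2-SVP throughout: electronic energies in the gas phase, with barriers from the reactant at its lowest located minimum. +2.0 kcal/mol: by so much this step's barrier moves from M06-2X/def2-TZVP, 39.0 kcal/mol, to ωB97M-V/def2-TZVP, 41.0 kcal/mol. For that change the class's median is +2.2 kcal/mol over 506 steps computed alike; eight of ten lie between +1.8 kcal/mol and +2.8 kcal/mol; this step lies inside that span. The barrier at M06-2X/def2-TZVP with the class's median added came within 0.6 kcal/mol of the barrier at ωB97M-V/def2-TZVP in eight of ten or more of these steps: allow for as much on a next step of the class. Held against this step: the sum, 41.2 kcal/mol, lies 0.2 kcal/mol from the barrier at ωB97M-V/def2-TZVP, 41.0 kcal/mol: inside the allowance.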